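`[CH3:9][C:2]1([CH3:1])[O:3][CH2:5][C@@H:7]([C@H:6](c2c(cccc2)OC)CCN(C(C)=O)[C@@H](c2ccccc2)C)[CH2:8][CH2:4]1`

On both sides of this step you have the same methoxy-bearing aryl ring, the same acetylated nitrogen with its phenylethyl group, and the same configuration at C6 and C7. `[CH3:9][C:2]1([CH3:1])[O:3][CH2:5][C@@H:7]([C@H:6](c2c(cccc2)OC)CCN(C(C)=O)[C@@H](c2ccccc2)C)[CH2:8][CH2:4]1` What happens to this molecule? No bond forms or breaks: this is a tetrahydropyran ring passing out of its chair. You can read the moving part off the drawing: the ring runs C7-C5-O3-C2-C4-C8 and closes through the bond C8-C7. C2 carries the methyl groups C1 and C9, and C7 carries C6, the branch point leading to the aryl ring and the chain to nitrogen. OrbMol v2 (a neural network potential) yielded the energies and structures. How do these groups stand at the outset? C6 on C7 is equatorial, C1 on C2 is axial and C9 on C2 is equatorial in the starting chair. The path starts from this chair, which need not be the lower one.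

The forecaster began from the unsubstituted ring and reasoned that the short carbon–oxygen bonds and the bare O3 eased torsional strain compared with the all-carbon ring. The geminal methyls on C2 seemed to matter most: axial C1 pressed against the axial hydrogens on C5 and C8, and twisting moved it away, which brought the end of the step nearer the start in energy. Yet C1 and C9 could not both escape, the forecaster noted, as one methyl had to take a flagpole-like or semi-axial place. Near the crest, the torsions around C2 had to pass through near-eclipsing with two methyls attached, which offset the relief and left the barrier near the parent value. The large branched group on C7 sat comfortably as equatorial in the chair, but in the twist-boat it seemed likely to crowd the hydrogens on C5 and C8. Its aryl and amide arms could reorient and regain some contact, and the forecaster settled on a small net upward effect.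

Now turn to the calculation. The potential was trained to match ωB97M-V/def2-TZVPD. Which points does the path join? The ring starts as a chair and finishes as a twist-boat. Gas-phase electronic energy is meant, measured from the starting minimum. How tall is the crest? The path climbs over a barrier of 8.8 kcal/mol. The path started from one starting conformer. Where does the path end? The end lies 2.9 kcal/mol above the start, and the twist-boat returns over a barrier of 5.9 kcal/mol for the way back. How far does the ring pucker along the way? The total pucker of the ring is 0.54 Å in the chair, 0.57 Å at the saddle point and 0.77 Å in the twist-boat. How did the forecaster do? The guess of 10.0 kcal/mol for the barrier turned out 1.2 kcal/mol too high. On the end minus the start the forecaster said 5.0 kcal/mol, which is 2.1 kcal/mol too high. And what lies beyond the twist-boat? The step ends short of the inverted chair, which was not computed.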